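`N/[C:9](=[CH:5]/[CH3:7])[CH:4](O)[CH3:8]`

Three bonds to make or break here, C8-H7, C7-H7 and C4-C8, and all of them stand in this one reaction: `N/[C:9](=[CH:5]/[CH3:7])[CH:4](O)[CH3:8]>>N/[C:9]([CH:5]=[CH2:7])=[CH:4]\O.[CH4:8]`. The steps of its class are taken from two public data sets and computed anew: those in which the same pattern of bonds between the same elements forms, breaks and changes in order.

Start with the reactant, `[CH3:7]/[CH:5]=[C:9](/N)[CH:4]([CH3:8])O`. It's an open chain of five carbons, running C8, C4, C9, C5, C7, with one double bond, between C9 and C5. Both chain ends, C8 and C7, are methyl groups. C4 carries the hydroxyl group and one hydrogen, and the methyl group C8 hangs on it. C9 carries the amino group and no hydrogen. C5 carries one hydrogen and the methyl group C7. H7 is one of the three hydrogens on C7.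

Now the changes, as drawn. C7-H7 breaks and C4-C8 breaks: those are the two bonds lost. C8-H7 forms, and that's the one new bond, between the methyl carbon cut from C4 and the hydrogen taken from the far end of the chain. Inside the chain, C7-C5 rises to a double bond, C4-C9 rises to a double bond, and C9-C5 drops to a single bond. Nothing on the list touches the amino nitrogen or the hydroxyl oxygen. At the saddle point the reacting atoms H7, C7, C5, C9, C4 and C8 form a ring of six atoms.

The organic product, `[CH2:7]=[CH:5]/[C:9](N)=[CH:4]/O`, is a diene of four carbons: C7 is now a methylene end, and C4 bears just the hydroxyl group and one hydrogen. The other product, `C`, is methane.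

The geometries come from B3LYP-D3(BJ)/def2-SVP; the barriers, electronic energies in the gas phase, count from the minimum at the reactant end of the path. From B3LYP/def2-SVP to B3LYP-D3(BJ)/def2-SVP this step's barrier goes from 69.9 kcal/mol to 68.9 kcal/mol: by -1.0 kcal/mol. Eight of ten of the 30 steps of its class computed alike show a move between -1.5 kcal/mol and -0.6 kcal/mol, with a median of -1.1 kcal/mol: this step lies inside that span. A next step of this class computed alike: its barrier at B3LYP/def2-SVP plus the class's median, give or take 0.5 kcal/mol, is what to expect at B3LYP-D3(BJ)/def2-SVP: it held in eight of ten or more of these steps. For this step too the sum came within the allowance: 68.8 kcal/mol, 0.1 kcal/mol from its barrier at B3LYP-D3(BJ)/def2-SVP; without the median added the miss is 1.0 kcal/mol; this step is one of the 30 steps counted. This step's barrier is better taken from ωB97M-V/def2-TZVP, which on the same geometries gives 77.7 kcal/mol.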